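Groups first, straight off the drawing of `FC(F)(F)O[C:8]1=[C:2](Cl)[CH2:4][N:7]=[N:3][CH2:1]1>>FC(F)(F)O[C:8]([C:2](Cl)=[CH2:4])=[CH2:1].[N:7]#[N:3]`: the trifluoromethoxy group hangs on C8 through its oxygen, the chlorine sits on C2, and those two carbons share the ring's carbon-carbon double bond. As drawn, from left to right, this step is a retro-Diels-Alder loss of dinitrogen from a 3,6-dihydropyridazine to a diene. The reactant, `FC(F)(F)O[C:8]1=[C:2](Cl)[CH2:4][N:7]=[N:3][CH2:1]1`, is a six-membered ring with two neighbouring nitrogens joined by a double bond. Neither C2 nor C8 carries a hydrogen. C4 and C1 are methylene carbons: C4 stands between C2 and N7, and C1 stands between C8 and N3. The product side is two separate molecules, the open-chain diene `[CH2:4]=[C:2](Cl)[C:8](=[CH2:1])OC(F)(F)F` and dinitrogen `[N:7]#[N:3]`. The diene's four-carbon chain runs C4, C2, C8, C1, with a methylene end at each terminus. Two bonds break, C4-N7 and C1-N3. Note for later: the product side has no bond between atoms that were apart in the reactant, and every change among the remaining ring bonds is one of order. C4-C2 rises to a double bond, and so does C8-C1. C2-C8 drops to a single bond. N3-N7 rises to a triple bond in dinitrogen.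

Both levels are run on one set of geometries, from B3LYP-D3(BJ)/def2-SVP; electronic energies in the gas phase are used throughout; a reaction energy is the difference between the separate, relaxed molecules of the two sides. This step's reaction energy reads -33.4 kcal/mol at B3LYP-D3(BJ)/def2-SVP and -38.8 kcal/mol at B3LYP-D3(BJ)/def2-TZVP; that is a shift of -5.4 kcal/mol. In this class, with 345 steps counted, the shift has its median at -6.1 kcal/mol; -6.6 kcal/mol to -5.5 kcal/mol holds eight of ten; this step is among those counted and lies over that span. With a further step of this class in hand, the estimate of the reaction energy at B3LYP-D3(BJ)/def2-TZVP is the value at B3LYP-D3(BJ)/def2-SVP less 6.1 kcal/mol, give or take 0.6 kcal/mol (how far the span above reaches from its median); such a margin covers the move from one level to the other and says nothing of the error left at the second. Worked on this step, -33.4 kcal/mol less 6.1 kcal/mol makes -39.5 kcal/mol, against -38.8 kcal/mol at B3LYP-D3(BJ)/def2-TZVP; the difference, 0.7 kcal/mol, is outside the margin.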